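`[NH:7]=[CH2:6].O=[C:9](O)[OH:1]`

As drawn, C9 of carbonic acid carries a carbonyl oxygen and two hydroxyl groups, one of them O1 with its hydrogen, and methanimine has a carbon-nitrogen double bond between C6, a methylene end with two hydrogens, and N7, which bears one hydrogen: `[NH:7]=[CH2:6].O=[C:9](O)[OH:1]>>O=[C:9](O)[NH:7][CH2:6][OH:1]`. Sorted by what happens to the bonds, this step stands with steps that start from two molecules, from a public data set, recomputed at one level, in which likewise a carbon-nitrogen bond forms, a carbon-oxygen bond forms, a carbon-oxygen bond breaks and a carbon-nitrogen double bond becomes a single bond. The class takes in which changing bonds share an atom and leaves out all else in a structure; in size the members go up to 10 non-hydrogen atoms. All atoms are drawn neutral, and every atom of the two molecules reappears in the one product. Four atoms take part in the bond changes: N7 and C6 from methanimine, C9 and O1 from carbonic acid. The N7-C9 bond forms, linking the nitrogen of the imine to the carbon of the acid. The C9-O1 bond breaks and the C6-O1 bond forms, with O1 keeping its hydrogen. The C6-N7 double bond drops to a single bond. At the saddle point N7, C9, O1 and C6 form a ring of four atoms. The product is a carbamic acid with a hydroxymethyl group on nitrogen: C9 now bears N7, the carbonyl oxygen and one hydroxyl group; C6 bears O1, N7 and two hydrogens; N7 bears C9, C6 and one hydrogen. One level throughout, B3LYP-D3(BJ)/def2-SVP, geometries and harmonic frequencies included; 298.15 K, ideal gases at 1 atm each; in this class two molecules meet at the saddle point; each barrier is taken from the separated molecules. The Gibbs free energy of activation is the electronic barrier plus the changes in zero-point energy and thermal enthalpy, plus the entropy term, which is minus the temperature times the change in entropy. The electronic barrier of this step, 45.8 kcal/mol, becomes 57.8 kcal/mol in free energy: the correction amounts to +12.0 kcal/mol. At the saddle point the two partners travel and tumble as one body; the free motion that is lost shows in the entropy term, +12.2 kcal/mol by itself. Among 65 steps of this class the correction runs from +10.7 kcal/mol to +14.0 kcal/mol in four cases of five, with +12.3 kcal/mol as its median; the step told here lies inside that range. For a further step of the class: its electronic barrier plus 12.3 kcal/mol, margin 1.7 kcal/mol: enough in at least four of five counted steps. On this step the rule predicts 58.1 kcal/mol, the calculation finds 57.8 kcal/mol, 0.3 kcal/mol away, inside the margin.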